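In `Fc1cc(F)cc([C@H:6]2[CH:2]=[CH:9][S:5]2)c1>>Fc1cc(F)cc(/[CH:6]=[CH:2]/[CH:9]=[S:5])c1`, C6 carries one hydrogen and a phenyl ring with two fluorine atoms, and it is bonded to both S5 and C2 in a four-membered ring. C2 and C9 carry one hydrogen each. S5 has no group of its own and stands between C6 and C9. C6 is the one stereocentre as drawn, and on the right side it is a doubly bonded carbon.

As drawn, from left to right, this step is a four-electron ring opening of a 2H-thiete.

Which bonds have to change? Comparing the two sides, one bond breaks, S5-C6, and the fluorinated phenyl ring stands directly on one end of it. No new connection between atoms appears. In the drawing, S5-C9 rises to a double bond, C2-C6 rises to a double bond, and C9-C2 drops to a single bond. The open chain on the right ends in S5.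

How far does the breaking bond stretch on the way? The calculation has S5-C6 measuring 1.91 Å at the reactant end of the path, then S5-C6 measuring 2.48 Å at the transition state.

How much bond remains at that point, and how do the bonds around the rest of the ring compare? Bond orders are Wiberg bond orders in the IAO basis and charges are IAO charges, at B3LYP-D3(BJ)/def2-SVP. The optimised structure has S5-C6 with a bond order of 0.54 at the transition state, and S5-C6 stands at 50% of its change in bond order. The same structure shows S5-C9 with a bond order of 1.34, C2-C6 with a bond order of 1.23 and C9-C2 with a bond order of 1.62.

Which end of the breaking bond takes up electrons? The sulfur end carries 0.10 e on S5 at the reactant end of the path, then -0.07 e on S5 at the transition state. The carbon end carries -0.14 e on C6 at the reactant end of the path, then -0.04 e on C6 at the transition state.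

Where between reactant and product does this structure lie, and is anything else met along the way? The saddle point is central, and the path has a single stage.

That leaves the energy: how high is the climb, and where does the step end? What follows is electronic energy at ωB97M-V/def2-TZVP on geometries from B3LYP-D3(BJ)/def2-SVP in the gas phase, with each barrier counted from the reactant at its lowest located minimum, wherever nothing else is named. The climb comes out as a barrier of 23.4 kcal/mol above the reactant at its lowest located minimum, in electronic energy at ωB97M-V/def2-TZVP//B3LYP-D3(BJ)/def2-SVP in the gas phase. The end of the step stands at a reaction energy of -6.2 kcal/mol between the reactant and the product, each at its lowest located minimum, in electronic energy at ωB97M-V/def2-TZVP//B3LYP-D3(BJ)/def2-SVP in the gas phase.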